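A straight butyl chain sits on a ring carbon, and that ring holds two oxygens, one nitrogen and two carbons: `CCC[CH2:7][c:4]1[n:8][o:2][c:3](=O)[o:6]1>>CCC[CH2:7][N:8]=[C:4]=[O:6].O=[C:3]=[O:2]`. The step drawn here, read from left to right, is a loss of carbon dioxide from a dioxazolone to an isocyanate (the Lossen type).

The reactant is one molecule, a five-membered ring with one side chain. Read round the ring, C4 is joined to N8, N8 to O2, O2 to C3, C3 to O6, and O6 back to C4. The ring carbon C4 stands between N8 and O6 and carries the chain through C7, the methylene carbon of the butyl group. C7 bears two hydrogens, and the other three carbons of the chain run on from it, with none of their bonds changing in this step. The ring carbon C3 stands between the two ring oxygens, O2 and O6, and carries a carbonyl oxygen outside the ring. N8 has no substituent of its own: its neighbours are C4 and O2. The ring oxygens O2 and O6 carry nothing either. All the bonds that change lie among C7 and the ring atoms.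

Three bonds are lost as drawn. C7-C4 breaks, the link between chain and ring. N8-O2 breaks, the bond between the ring nitrogen and its oxygen neighbour. C3-O6 breaks as well, and the ring opens into two pieces. One new bond appears: C7-N8 forms. C4-O6 rises to a double bond, and O2-C3 rises to a double bond.

On the right of the arrow stand two separate molecules and no ring. N8 now bears the butyl chain through C7, and C4 bears no carbon at all, only N8 and O6. C3 now bears two doubly bonded oxygens, O2 and the former carbonyl oxygen.

B3LYP-D3(BJ)/def2-SVP for energies, geometries and harmonic frequencies alike, an ideal gas at 298.15 K and 1 atm; in this class one molecule passes through the saddle point, and barriers count from the reactant at its lowest located minimum. A Gibbs free energy of activation adds to the electronic barrier the changes in zero-point energy, thermal enthalpy and, times minus the temperature, entropy. In electronic energy 38.3 kcal/mol, in free energy 34.2 kcal/mol: this reaction's correction comes to -4.1 kcal/mol. By itself the entropy term is -1.5 kcal/mol: on one molecule's way to the saddle point, translation and nearly all rotation stay as they were. Four in five of 233 counted reactions of the class show a correction from -4.8 kcal/mol to -3.7 kcal/mol, median -4.2 kcal/mol; here it lies inside that range. What to try on a further reaction of the class: take off 4.2 kcal/mol, allow a margin of 0.6 kcal/mol; at least four cases in five stayed inside that. What the median correction gives here, 34.1 kcal/mol, misses the computed 34.2 kcal/mol by 0.1 kcal/mol: inside the margin.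

How often such an estimate holds was counted on some computed cases of the class; for further cases it may hold less often.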